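At the reactant end of the path stands a single molecule built around one ring. The ring is six-membered and holds one oxygen atom.

The reaction as drawn is `CCC[C:8]1=[CH:3][C@@H:6](C)[O:1][C:7](=O)[CH2:2]1>>CCC[C:8](/[CH:3]=[CH:6]\C)=[CH2:2].O=[C:7]=[O:1]`.

Go round the ring by its labels. O1 is bonded to C7, and C7 carries a carbonyl oxygen outside the ring. C7 is bonded to the methylene carbon C2, and C2 is bonded to C8. C8 bears the propyl chain and is doubly bonded to C3. C3 is bonded to C6, which bears the methyl group, and C6 is bonded back to O1.

The step drawn here, read from left to right, is a retro-hetero-Diels-Alder loss of carbon dioxide from a 3,6-dihydro-2-pyranone to a diene.

Which bonds have to change to get from the left side to the right? One ring becomes two separate molecules, so two ring bonds must go: C2-C7 breaks and C6-O1 breaks. C7 leaves with O1 and the carbonyl oxygen as carbon dioxide, and O1-C7 rises to a double bond. The four carbons C2, C8, C3 and C6 stay linked as a chain and make up the diene, with the propyl chain still on C8 and the methyl group still on C6. In that chain C2-C8 rises to a double bond, C3-C6 rises to a double bond, and C8-C3 drops to a single bond.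

Two conventions come next. What follows is electronic energy at B3LYP-D3(BJ)/def2-SVP in the gas phase wherever nothing else is named, with each barrier counted from the minimum at the reactant end of the path. Also, by bond order is meant the Wiberg bond order in the IAO basis, by charge the IAO charge.

Where do the two ring bonds stand at the opening of the stretch in which the bonds change? Look at C2-C7 on the carbonyl carbon and C6-O1 on the ring oxygen. At 1% of the stretch of the path in which the bonds change the electronic energy at B3LYP-D3(BJ)/def2-SVP in the gas phase is 12.0 kcal/mol above the minimum at the reactant end of the path, with C2-C7 at 1.52 Å (bond order 0.94), C6-O1 at 1.60 Å (0.83).

How high is the pass between the two ends? The calculation finds a barrier of 40.3 kcal/mol in electronic energy above the minimum at the reactant end of the path at B3LYP-D3(BJ)/def2-SVP in the gas phase. Beside it stands a barrier of 46.4 kcal/mol in electronic energy above the minimum at the reactant end of the path at ωB97M-V/def2-TZVP//B3LYP-D3(BJ)/def2-SVP in the gas phase.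

How many stages does the path have? The path runs in one stage.

Where on that path does the transition state lie? The transition state comes at 54% of the stretch of the path in which the bonds change. Judged by how far the bond changes have come, the transition state is central.

Do the two ring bonds break together, or one after the other? Along the path C2-C7 lags behind C6-O1. Each has its own midpoint on the path: C6-O1 reaches half of its change at 38% of the stretch of the path in which the bonds change, and C2-C7 reaches half of its change at 64% of that stretch.

What remains of the two ring bonds beyond the transition state? Look again at the same pair, the link from C7 to the methylene carbon and the link from O1 to C6. At 74% of the stretch of the path in which the bonds change the electronic energy at B3LYP-D3(BJ)/def2-SVP in the gas phase is 34.1 kcal/mol above the minimum at the reactant end of the path, with C2-C7 at 1.99 Å (bond order 0.33), C6-O1 at 2.45 Å (0.06). The point at 74% of that stretch is not the path's end: its energy stands 31.9 kcal/mol above the minimum at the product end of the path. The calculation puts the step at a 2.2 kcal/mol reaction energy in electronic energy between the minima at the two ends of the path at B3LYP-D3(BJ)/def2-SVP in the gas phase.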